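`FC(F)(F)c1ccc([C@H:1]([CH3:2])[O:8][CH:5]=[O:4])cc1`

Trust the drawing to begin with, and nothing else yet. C1 bears the aryl ring with its para trifluoromethyl group, the methyl carbon C2 and the ester oxygen O8. H2 sits on C2. O8 is joined to the formyl carbon C5, and C5 carries the carbonyl oxygen O4. The reaction as drawn is `FC(F)(F)c1ccc([C@H:1]([CH3:2])[O:8][CH:5]=[O:4])cc1>>FC(F)(F)c1ccc([CH:1]=[CH2:2])cc1.[O:8]=[CH:5][OH:4]`. The step drawn here, read from left to right, is an ester pyrolysis (syn elimination of an acid from a carboxylic or carbonic ester). One bond forms, H2-O4, and two break, H2-C2 and C1-O8. In the drawn products C2-C1 rises to a double bond, O8-C5 rises to a double bond, and C5-O4 drops to a single bond. The reacting atoms H2, C2, C1, O8, C5 and O4 make up a ring of six atoms at the transition state.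

From these structures one would expect O4 to swing back over C2 and take H2 as the carbon-hydrogen bond lengthens. The forecaster reasoned that a cyclic elimination of this kind should have one transition state and run in a single stage. The forecaster argued that loosening of C1-O8 would run ahead of the proton transfer, so C1-O8 should lengthen earlier than H2-C2. The forecaster judged that the transition state would be central. The forecaster mistakenly thought that conjugation of the new alkene with the ring would pull it toward the product side (by Hammond's postulate a more stable product shifts it toward the reactant), but reasoned that the stretched carbon-oxygen bond and the partly transferred hydrogen should keep it in the middle. The secondary benzylic C1 should lower the barrier, and the trifluoromethyl group should raise it slightly.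

Now to the calculation. The level is B3LYP-D3(BJ)/def2-SVP in the gas phase and the energies are given in electronic energy, unless something else is named; a barrier is counted from the minimum at the reactant end of the path. The charges are IAO charges and the bond orders are of Wiberg's kind, in the IAO basis.

Is there a stop on the way between the two ends? The blind forecast that the path would run in one stage holds: along the path the bonds change in one stage. And where does the saddle lie? The transition state comes at 65% of the stretch of the path in which the bonds change. The atoms to ask about are H2 and O8, and at 65% of the stretch of the path in which the bonds change the electronic energy at B3LYP-D3(BJ)/def2-SVP in the gas phase is 41.7 kcal/mol above the minimum at the reactant end of the path, with H2-O4 at 1.39 Å (bond order 0.30), H2-C2 at 1.26 Å (0.54), C1-O8 at 2.16 Å (0.27). Judged by all the bonds, how far along does that leave the saddle? The blind forecast that the transition state would be central holds: judged by how far the bond changes have come at the transition state, 51% on average (under 40% early, over 60% late), the transition state is central; the per cent of the stretch says where it lies on the way, which is another measure. Which stands further along there, C1-O8 or H2-C2? C1-O8 is further along than H2-C2 at the transition state.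

Do the three bonds change together or one after the other? C1-O8 reaches half of its change at 53% of the stretch of the path in which the bonds change, H2-C2 reaches half of its change at 66% of that stretch, and H2-O4 reaches half of its change at 68% of that stretch. On the sequence, the blind forecast that C1-O8 would change before H2-C2 along the path has the numbers leaning for it: they put C1-O8 ahead, though not by enough on every measure for a firm call.

How high is the saddle above the ester? The calculation gives a barrier of 47.5 kcal/mol in electronic energy above the minimum at the reactant end of the path at ωB97M-V/def2-TZVP//B3LYP-D3(BJ)/def2-SVP in the gas phase. Beside it stands a barrier of 41.7 kcal/mol in electronic energy above the minimum at the reactant end of the path at B3LYP-D3(BJ)/def2-SVP in the gas phase. The blind forecast of 45.0 kcal/mol for the barrier in electronic energy above the minimum at the reactant end of the path at B3LYP-D3(BJ)/def2-SVP in the gas phase was 3.3 kcal/mol too high.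

What has become of H2 and O8 on the far side of the saddle? At 94% of the stretch of the path in which the bonds change the electronic energy at B3LYP-D3(BJ)/def2-SVP in the gas phase is 23.0 kcal/mol above the minimum at the reactant end of the path, with H2-O4 at 0.99 Å (bond order 0.74), H2-C2 at 1.76 Å (0.09), C1-O8 at 2.31 Å (0.04). At 94% of that stretch the path is not yet at its end: the energy there lies 14.2 kcal/mol above the minimum at the product end of the path. The whole step has a reaction energy of 8.8 kcal/mol in electronic energy between the minima at the two ends of the path at B3LYP-D3(BJ)/def2-SVP in the gas phase.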